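`C[Si](C)(C)C[c:5]1[n:2][s:4][c:9](=O)[o:7]1`

The bonds that have to break are C5-O7 and S4-C9, in the reaction `C[Si](C)(C)C[c:5]1[n:2][s:4][c:9](=O)[o:7]1>>C[Si](C)(C)C[C:5]#[N+:2][S-:4].O=[C:9]=[O:7]`. The step drawn here, read from left to right, is a loss of carbon dioxide from a 1,3,4-oxathiazol-2-one to a nitrile sulfide.

The reactant is a five-membered ring of C5, N2, S4, C9 and O7. Going round it, C5 is joined to N2, N2 to S4, S4 to C9, C9 to O7, and O7 back to C5. C9 carries a carbonyl oxygen outside the ring, so this carbon is bonded to two oxygens and one sulfur. C5 carries the one side chain of the molecule: a methylene group joined to a silicon atom that bears three methyl groups. N2 and S4 carry no substituent. Written with localised bonds, the ring has one double bond, C5-N2, and C9-O7 is a single bond.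

C5-O7 breaks and S4-C9 breaks. These two cuts lie on opposite sides of the ring, so the ring falls into two fragments: one holds C5, N2, S4 and the side chain, the other holds C9, O7 and the carbonyl oxygen. No bond forms between atoms that were unconnected in the reactant.

In the silicon-bearing product the ring is gone and the chain is open: C5-N2 is a triple bond, N2 bears a formal positive charge, and S4 stands at the end of the chain, bonded to N2 alone, with a formal negative charge. In the other product C9-O7 is a double bond, and C9 bears a second double bond to the former carbonyl oxygen.

Gas phase, electronic energies, barriers from the reactant at its lowest located minimum; the geometries come from B3LYP-D3(BJ)/def2-SVP. Between B3LYP-D3(BJ)/def2-SVP and B3LYP-D3(BJ)/def2-TZVP this step's barrier moves by -1.2 kcal/mol: from 30.8 kcal/mol to 29.6 kcal/mol. That move has a median of -0.6 kcal/mol in its class (170 steps computed alike) and runs from -1.0 kcal/mol to -0.3 kcal/mol in eight of ten: this step lies under the lower end of that span. Add the class's median to a barrier at B3LYP-D3(BJ)/def2-SVP: in eight of ten or more of these steps the sum lay within 0.4 kcal/mol of the barrier at B3LYP-D3(BJ)/def2-TZVP; on a next step of the class allow for as much. For this step the sum is 30.2 kcal/mol and the barrier at B3LYP-D3(BJ)/def2-TZVP 29.6 kcal/mol: 0.6 kcal/mol apart, outside the allowance; taken as it is, the barrier at B3LYP-D3(BJ)/def2-SVP misses that at B3LYP-D3(BJ)/def2-TZVP by 1.2 kcal/mol; this step is one of the 170 steps counted.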